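We draw the step across the board before anyone says a word about it: `C=C[N:7]=[N+:4]=[N-:5].CN(C)C(=O)[CH:8]=[C:1](C)C>>C=C[N:7]1[N:4]=[N:5][C:1](C)(C)[C@H:8]1C(=O)N(C)C`. The forecaster's first thought on seeing these structures would be that the chain of three nitrogens should act as the electron giver and the double bond beside the amide carbonyl as the taker. The step drawn here, read from left to right, is a 1,3-dipolar cycloaddition of an azide to an alkene. Partner A is `C=C[N:7]=[N+:4]=[N-:5]`, which bears N4, N5 and N7, and partner B is `C[C:1](C)=[CH:8]C(=O)N(C)C`, which bears C1 and C8.

Let us read the drawing slowly. N7 carries the vinyl group and N5 is the terminal nitrogen. C8 carries the dimethylamide group and C1 carries two methyl groups. N7-C8 and N5-C1 form, so a ring of five atoms closes in the product.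

Now we follow the forecaster through the two new bonds. The forecaster mistakenly reasoned that N5 would hold the largest coefficient in the filled orbital of partner A, though in an azide the end with the larger coefficient is the substituted nitrogen, here N7. It reasoned that the carbon remote from the carbonyl would be the electrophilic end of partner B. On that pairing N5-C1 should be the more advanced bond. The forecaster argued that the two methyl groups on C1 would push that distance outward and blunt the difference. By the same mistake it judged N7, really the more nucleophilic end, to be the less nucleophilic nitrogen, so on that view N7-C8 should trail. The forecaster expected N5-C1 to be the shorter of the two forming distances.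

Then we come to the height of the climb. The forecaster reasoned that both partners would have to distort toward a bent azide and a pyramidalized alkene. It expected the two methyl groups on C1 to add to that cost. It reasoned that joining two molecules into one would add an entropy term on top of the electronic barrier. The forecaster pictured both forming bonds still stretched beyond their final lengths and the alkene already pyramidalized, and it concluded that the transition state would be central.

That is everything we can draw from the structures, so we turn to the calculation and walk along its path. Along the path the bonds change in one stage.

We take the optimised saddle point and put a ruler on N7-C8. The optimised structure has N7-C8 at 2.18 Å at the transition state. The forecast of 2.35 Å for N7-C8 turned out 0.17 Å too long.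

Now the other new bond, on the carbon with the two methyl groups. Here the computed geometry has N5-C1 at 2.03 Å. The forecast of 2.15 Å for N5-C1 turned out 0.12 Å too long, which counts as a hit.

For comparison we write the finished ring beside these, which has N7-C8 at 1.46 Å at the product end of the path and N5-C1 at 1.49 Å.

Distances are one yardstick, and we want a second one for the bonding itself: the bond orders are of Wiberg's kind, in the IAO basis and the charges are IAO charges, at B3LYP-D3(BJ)/def2-SVP. The new bonds show a bond order of 0.32 for N7-C8 at the transition state and a bond order of 0.42 for N5-C1. Of the bonds already present in the partners, the calculation has a bond order of 1.37 for N7-N4, a bond order of 1.40 for C8-C1 and a bond order of 2.07 for N4-N5.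

How far has each new bond come? N7-C8 has covered 33% of the way to its product bond order, and N5-C1 has covered 43% of the way to its product bond order. The two forming bonds have made 38% of their change in bond order on average. The balance between the two new bonds is expressed by a synchronicity of 0.86 at the transition state. The blind forecast that the transition state would be central does not hold: the transition state is early.

Next we sketch the frontier orbitals of the two molecules on the side of the board. The calculation places the HOMO of partner A at -6.6 eV at B3LYP-D3(BJ)/def2-SVP and the LUMO of partner A at -1.1 eV at B3LYP-D3(BJ)/def2-SVP. Partner B brings the HOMO of partner B at -6.4 eV at B3LYP-D3(BJ)/def2-SVP and the LUMO of partner B at -0.7 eV at B3LYP-D3(BJ)/def2-SVP. The gap from the HOMO of partner B to the LUMO of partner A at B3LYP-D3(BJ)/def2-SVP, 5.3 eV, is smaller than the gap from the HOMO of partner A to the LUMO of partner B at B3LYP-D3(BJ)/def2-SVP, 5.9 eV.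

And where does the charge go? Partner A has taken up 0.09 e of charge at the transition state, and partner B has given up 0.09 e of charge at the transition state. The forecaster's first thought, that the azide would be the electron giver and the alkene the taker, does not hold. Atom by atom, N7 has -0.26 e on N7 at the reactant end of the path and -0.18 e on N7 at the transition state, while C8 has -0.24 e on C8 at the reactant end of the path and -0.16 e on C8 at the transition state. On the other new bond, N5 has -0.17 e on N5 at the reactant end of the path and -0.15 e on N5 at the transition state, and C1 has 0.09 e on C1 at the reactant end of the path and 0.07 e on C1 at the transition state.

That leaves the energies, and we write our convention at the top of the last column. The setting, unless another is named: free energy (harmonic, 1 atm), ωB97M-V/def2-TZVP//B3LYP-D3(BJ)/def2-SVP, the gas phase, with a barrier measured from the separated molecules. Across the whole step the calculation finds a reaction energy of -14.1 kcal/mol in free energy (harmonic, 1 atm) between the separate, relaxed molecules of the two sides at ωB97M-V/def2-TZVP//B3LYP-D3(BJ)/def2-SVP in the gas phase. The climb to the saddle point comes out as a barrier that comes to 36.1 kcal/mol in free energy (harmonic, 1 atm) above the separated molecules at ωB97M-V/def2-TZVP//B3LYP-D3(BJ)/def2-SVP in the gas phase. The blind forecast of 31.0 kcal/mol for the barrier in free energy (harmonic, 1 atm) above the separated molecules at ωB97M-V/def2-TZVP//B3LYP-D3(BJ)/def2-SVP in the gas phase turned out 5.1 kcal/mol too low.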